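`C[B-:1](C)([CH2:5][CH:7]=[CH2:2])[NH+:4]=[CH2:3]`

The ring in which the bonds change has six atoms at the saddle point, B1, N4, C3, C2, C7 and C5, and its shape there is a chair. Drawn out, the step is `C[B-:1](C)([CH2:5][CH:7]=[CH2:2])[NH+:4]=[CH2:3]>>C[B:1](C)[NH:4][CH2:3][CH2:2][CH:7]=[CH2:5]`. On the left, boron carries two methyl groups, the allyl group through C5, and the nitrogen N4, which is double-bonded to the methylene carbon C3. Boron bears the negative formal charge and nitrogen the positive one.

The step drawn here, read from left to right, is a transfer of the allyl group from boron to the imine carbon within the adduct of an allylborane with an imine, over a ring of six, giving an aminoborane.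

Setting the two sides of the drawing against each other, I can list the changes. C2-C3 forms. C5-B1 breaks. C7-C5 rises to a double bond, C2-C7 drops to a single bond, and N4-C3 drops to a single bond. The allyl group arrives at C3 through its end carbon C2. On the right the formal charges are gone, and the boron still holds the nitrogen.

What I want from a computed barrier is a feel for how much the number depends on the method behind it. The saddle point and the minima on both sides were optimised at B3LYP-D3(BJ)/def2-SVP. Two other levels, B3LYP-D3(BJ)/def2-TZVP and M06-2X/def2-TZVP, are single points on those geometries. How far does the barrier shift on going to the first of them? Which way does it shift on going to the second, and by how much? And how high is the barrier at each level?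

Barriers are counted from the reactant at its lowest located minimum; unless something else is named they are given in electronic energy, in the gas phase, at B3LYP-D3(BJ)/def2-SVP. For the first of the two single points, in electronic energy in the gas phase, the change from B3LYP-D3(BJ)/def2-SVP to B3LYP-D3(BJ)/def2-TZVP//B3LYP-D3(BJ)/def2-SVP moves the barrier, counted from the reactant at its lowest located minimum, by 0.7 kcal/mol, which counts as about the same. For the second, in electronic energy in the gas phase, the change from B3LYP-D3(BJ)/def2-SVP to M06-2X/def2-TZVP//B3LYP-D3(BJ)/def2-SVP raises the barrier, counted from the reactant at its lowest located minimum, by 1.4 kcal/mol.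

Now the barriers themselves. With the saddle point and the minima on both sides kept as optimised at B3LYP-D3(BJ)/def2-SVP, the barrier in electronic energy above the reactant at its lowest located minimum in the gas phase comes to 2.0 kcal/mol at B3LYP-D3(BJ)/def2-SVP, 2.7 kcal/mol at B3LYP-D3(BJ)/def2-TZVP and 3.4 kcal/mol at M06-2X/def2-TZVP.

What about the energy between the two sides of the step? The calculation assigns the step a -31.8 kcal/mol reaction energy in electronic energy between the separate, relaxed molecules of the two sides at B3LYP-D3(BJ)/def2-SVP in the gas phase. Its first single point carries a -31.1 kcal/mol reaction energy in electronic energy between the separate, relaxed molecules of the two sides at B3LYP-D3(BJ)/def2-TZVP//B3LYP-D3(BJ)/def2-SVP in the gas phase. Its second carries a -32.8 kcal/mol reaction energy in electronic energy between the separate, relaxed molecules of the two sides at M06-2X/def2-TZVP//B3LYP-D3(BJ)/def2-SVP in the gas phase.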